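Two bonds change their connection in `C[c:9]1[c:8]([O:1][CH2:7][CH:12]=[CH2:3])[c:5](C)c[cH:4][cH:10]1>>C[C@:9]1([CH2:3][CH:12]=[CH2:7])[C:8](=[O:1])[C:5](C)=C[CH:4]=[CH:10]1`. The reactant as drawn is an allyl aryl ether whose benzene ring carries a methyl group on each carbon next to the ether carbon; the product is a cyclohexadienone with a quaternary ring carbon bearing methyl and allyl groups. O1-C7 breaks and C9-C3 forms.

Reactant end of the path, transition state, product end: in that order, the labelled atoms' IAO charges, at B3LYP-D3(BJ)/def2-SVP, in e: C9 -0.01, 0.00, -0.01; C8 0.17, 0.27, 0.34; O1 -0.37, -0.47, -0.43; C7 -0.03, -0.18, -0.29; C12 -0.14, -0.15, -0.12; C3 -0.28, -0.21, -0.22; C10 -0.15, -0.15, -0.11; C4 -0.14, -0.15, -0.16; C5 0.00, -0.01, -0.03. C7 is the methylene carbon of the allyl group, bonded to the ether oxygen in the reactant and a terminal alkene carbon in the product; on the way to the transition state C7 has become more negative by 0.15 e: the largest such shift among the labelled atoms.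

Again reactant end, transition state, product end of the path: the Wiberg orders (IAO basis, at B3LYP-D3(BJ)/def2-SVP) of the bonds that change: C9-C3 0.00, 0.29, 0.92; O1-C7 0.93, 0.21, 0.00; C8-O1 1.00, 1.48, 1.77; C7-C12 1.02, 1.55, 1.96; C9-C8 1.36, 1.15, 0.94; C12-C3 1.97, 1.44, 1.03; C9-C10 1.41, 1.27, 1.01; C8-C5 1.36, 1.14, 1.06; C10-C4 1.44, 1.56, 1.81. O1-C7 is the ether bond to the allyl group, and C9-C3 joins the methyl-bearing ring carbon to the other end of the allyl chain; at the transition state O1-C7, which breaks, has gone through 77% of its change in bond order, the most among the bonds that form or break, and C9-C3, which forms, through 31%, the least. Over the bonds that form or break (C9-C3 and O1-C7), and not over those that only change their order, the synchronicity at the transition state comes to 0.58; at 1 all of them would have gone through the same share of their change in bond order. In the mode that belongs to the single imaginary frequency of 272i cm-1 at the transition state, C9-C3 has the largest share of the stretching of the two forming and breaking bonds: 54%. C7 keeps its bond to the central allyl carbon C12 throughout, drawn single in the ether and double in the dienone. Added up over the changing bonds that end at one atom, the Wiberg orders at the reactant end of the path, at the transition state and at the product end come to: C7 (O1-C7 and C7-C12): 1.95, 1.76, 1.96, lowest at the transition state. Six of the labelled atoms, namely O1, C7, C12, C3, C9 and C8, make up the ring of the transition state, which has the boat shape, and for this passage of the allyl group from oxygen to ring carbon the calculation finds a barrier of 42.1 kcal/mol in electronic energy above the reactant at its lowest located minimum at ωB97M-V/def2-TZVP//B3LYP-D3(BJ)/def2-SVP in the gas phase.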